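Question: in the step `N#C[C:4]#[N+:7][O-:9].C[C:1](C1CC1)=[S:3]>>C[C@@:1]1(C2CC2)[O:9][N:7]=[C:4](C#N)[S:3]1`, which bonds change, how far have they come at the transition state, how high is the barrier and where does the step end?

Answer: C4-S3 and O9-C1 have to be made. S3-C1 drops to a single bond, and C4-N7 is drawn triple on the left and double on the right, so C1 and S3 stay joined, and so do C4 and N7. As drawn, from left to right, this step is a 1,3-dipolar cycloaddition of a nitrile oxide to a thiocarbonyl group. Partner A is `N#C[C:4]#[N+:7][O-:9]`, which bears C4, N7 and O9, and partner B is `C[C:1](=[S:3])C1CC1`, which bears C1 and S3. On partner A, C4 carries the cyano group, and N7 stands between C4 and O9. On partner B, C1 carries a methyl group and a cyclopropyl group, and S3 is bonded to C1 alone. The product ring holds five atoms, C1, O9, N7, C4 and S3, with the cyano group still on C4.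

Two matters are open at this point. Do the two new bonds arise in one passage along the path, or does an intermediate lie between them? Which partner gives electrons to the other?

The path runs in one stage. The saddle point has a single imaginary frequency of 310i cm-1. How long are the forming bonds there? The optimised structure has C4-S3 at 2.43 Å and O9-C1 at 2.44 Å at the transition state. The product end has C4-S3 measuring 1.77 Å at the product end of the path and O9-C1 measuring 1.46 Å.

How far has each bond come in terms of bonding? Charges are IAO charges and bond orders are Wiberg bond orders in the IAO basis, at B3LYP-D3(BJ)/def2-SVP. The bond order of O9-C1 at the transition state, 0.16, is smaller than that of C4-S3, 0.29. Counted as progress, C4-S3 has covered 28% of the way to its product bond order at the transition state, and O9-C1 has covered 18% of the way to its product bond order. On average the two forming bonds stand at 23% of their change in bond order, and the transition state is early. Along the path O9-C1 lags behind C4-S3. The bonds of the two partners stand at a C4-N7 bond order of 2.01 at the transition state, an S3-C1 bond order of 1.54 and an N7-O9 bond order of 1.46.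

Now the electrons. At the saddle point, partner B has given up 0.10 e of charge at the transition state, and partner A has taken up 0.10 e of charge at the transition state. On the orbital side, the gap from the HOMO of partner A to the LUMO of partner B at B3LYP-D3(BJ)/def2-SVP, 6.6 eV, is larger than the gap from the HOMO of partner B to the LUMO of partner A at B3LYP-D3(BJ)/def2-SVP, 3.5 eV.

How high is the barrier? The setting, unless another is named: electronic energy, B3LYP-D3(BJ)/def2-TZVP//B3LYP-D3(BJ)/def2-SVP, the gas phase, with a barrier measured from the complex of the two partners. The calculation gives a barrier that comes to 9.6 kcal/mol above the complex of the two partners, in electronic energy at B3LYP-D3(BJ)/def2-TZVP//B3LYP-D3(BJ)/def2-SVP in the gas phase.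

What does it cost to bend each partner into its saddle-point shape, and what do the partners get back from each other there? The electronic distortion energy of partner B at B3LYP-D3(BJ)/def2-SVP in the gas phase, 2.3 kcal/mol, is smaller than that of partner A, 15.9 kcal/mol. Their contact brings an electronic interaction energy of -14.5 kcal/mol between the two distorted partners at the transition state at B3LYP-D3(BJ)/def2-SVP in the gas phase.

Where does the step end? The path ends with a -28.0 kcal/mol reaction energy between the minima at the two ends of the path, in electronic energy at B3LYP-D3(BJ)/def2-TZVP//B3LYP-D3(BJ)/def2-SVP in the gas phase. This step's reaction energy is better taken from ωB97M-V/def2-TZVP, which on the same geometries gives -40.5 kcal/mol.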